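A: Which groups sit next to the metal in this step, where an iridium hydride meets a ketone? `C/C=C/C=C/[C@H](O)C(F)(F)[C:7](C(C)(C)C)=[O:1].[IrH+:3]<-1<-2<-3<-4<-5(<-[c]6([c]4(C)[c-]3(C)[c]2([c]61C)C)C)[N:5](S(c1ccc(cc1)C)(=O)=O)CC[NH2:4]5>>C/C=C/C=C/[C@H](O)C(F)(F)[C@@H:7](C(C)(C)C)[OH:1].[Ir+:3]<-1<-2<-3<-45(<-[c]6(C)[c]4([c]1(C)[c-]3([c]62C)C)C)[NH:4]CC[N:5]5S(=O)(c1ccc(cc1)C)=O`

B: At the start Ir3 bears pentamethylcyclopentadienyl and a tosylated ethylenediamine.

A: How does the diamine hold on to Ir3?

B: Through N4 and N5, which form a five-membered ring with Ir3 and the two carbons of the bridge. The tosyl group sits on N5, and H4 sits on N4. Ir3 also carries H3.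

A: How do I read the ring of carbons in the drawing?

B: An arrow marks a ligand atom that lends electrons to the metal, and arrows from neighbouring carbons stand for one side-on hold. The charges drawn on the metal and on its ring cancel, and the complex is neutral.

A: And the figures we will read along the way?

B: Energies and structures were produced by OrbMol v2 (a neural network potential).

A: Now the partner. What does C7 carry?

B: O1, a tert-butyl group and a carbon with fluorines. That carbon joins a carbon with a hydroxyl group, and a dienyl chain ends the molecule.

A: What kind of step is this?

B: The step is the reduction of a carbonyl group by an iridium hydride and the amine bound beside it.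

A: Which atoms take part?

B: As the drawing has it, C7-H3 and O1-H4 form while Ir3-H3 and N4-H4 break. At the start and at the end the two molecules make up a single complex. In the end drawing, C7 is an alcohol carbon and a new stereocentre, while N4 sits on Ir3 with one hydrogen fewer.

A: The drawing leaves the timing open. How far has H3 travelled at the transition state?

B: Ir3-H3 goes from 1.58 Å at the start to 1.94 Å at the saddle. C7-H3 is 1.28 Å at the transition state and 1.10 Å at the end.

A: And H4, does it keep pace?

B: N4-H4 is 1.02 Å at the start and 1.07 Å at the saddle point. O1-H4 is 0.98 Å at the end. The saddle-point length of O1-H4 is left out, as the method fixes it less well.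

A: What happens to the carbonyl group?

B: O1-C7 is 1.21 Å at the start, 1.29 Å at the saddle and 1.40 Å at the end.

A: And how do the nitrogens stay on the metal?

B: Ir3-N4 measures 2.12 Å at the saddle point, against 2.15 Å at the start and 1.98 Å at the end. At the start Ir3-N5 is 2.16 Å, at the transition state 2.12 Å, at the end 2.01 Å.

A: What angles do the travelling hydrogens make?

B: At the transition state the angle Ir3-H3-C7 comes to 149°. The angle N4-H4-O1 is 158° in the transition state.

A: What goes into the energies?

B: OrbMol v2 was fitted to ωB97M-V/def2-TZVPD, and a small network taught at this level on similar steps corrected its electronic energies. Zero-point energy is missing from the electronic energies, and a hydrogen moves in this step.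

A: How tall is the climb?

B: Energies are gas-phase electronic energy, counted from the first minimum. This step carries an activation barrier of 22.2 kcal/mol. Only one starting arrangement and conformer of the partners was followed.

A: And how does the end compare with the start?

B: End minus start comes to -0.7 kcal/mol, and the two count as level.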